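I start with what is on the page: `[CH:1]#[N+:3][S-:4].C[C:5](C)=[CH:6]C1CCC1>>C[C:5]1(C)[S:4][N:3]=[CH:1][C@@H:6]1C1CCC1`. On the alkene, C5 carries two methyl groups, and C6 carries one hydrogen and the cyclobutyl ring. On the other partner, C1 carries one hydrogen and a triple bond to N3, which bears the positive formal charge, and S4 bears the negative one. Two bonds form, C1-C6 and S4-C5, C1-N3 drops to a double bond, and C6-C5 drops to a single bond. The product holds a five-membered ring with sulfur and nitrogen side by side.

The step drawn here, read from left to right, is a 1,3-dipolar cycloaddition of a nitrile sulfide to an alkene.

The forecaster reasoned that the two methyl groups and the cyclobutyl ring should raise the filled orbital of the alkene and help the barrier. It reasoned that the two methyl groups on C5 should also add some cost. The forecaster thought that the high-energy, weakly bound dipole should release plenty of energy on trading the alkene pi bond for two new sigma bonds. The new ring should offset that only slightly.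

Now for the numbers: the level is ωB97M-V/def2-TZVP//B3LYP-D3(BJ)/def2-SVP in the gas phase and the energies are given in electronic energy, unless something else is named; a barrier is counted from the separated molecules. The calculation finds a barrier of 10.5 kcal/mol in electronic energy above the separated molecules at ωB97M-V/def2-TZVP//B3LYP-D3(BJ)/def2-SVP in the gas phase. The blind forecast of 14.0 kcal/mol for the barrier in electronic energy above the separated molecules at ωB97M-V/def2-TZVP//B3LYP-D3(BJ)/def2-SVP in the gas phase came out 3.5 kcal/mol too high.

That is the bare electronic figure, and a practical chemist will want to see the others. Zero-point energy gives a barrier of 11.6 kcal/mol in electronic energy with zero-point energy above the separated molecules at ωB97M-V/def2-TZVP//B3LYP-D3(BJ)/def2-SVP in the gas phase. Enthalpy comes in at a barrier of 10.9 kcal/mol in enthalpy above the separated molecules at ωB97M-V/def2-TZVP//B3LYP-D3(BJ)/def2-SVP in the gas phase.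

The free energy of activation is the Gibbs free energy gap between the starting point and the saddle point, the quantity that enters the rate constant. Here the figure is a barrier of 22.8 kcal/mol in free energy (harmonic, 1 atm) above the separated molecules at ωB97M-V/def2-TZVP//B3LYP-D3(BJ)/def2-SVP in the gas phase. A separate treatment of the low modes gives a barrier of 23.1 kcal/mol in free energy (low modes after Grimme, 1 atm) above the separated molecules at ωB97M-V/def2-TZVP//B3LYP-D3(BJ)/def2-SVP in the gas phase. The change of standard state brings a barrier of 20.9 kcal/mol in free energy (harmonic, 1 M) above the separated molecules at ωB97M-V/def2-TZVP//B3LYP-D3(BJ)/def2-SVP in the gas phase. Both changes applied give a barrier of 21.2 kcal/mol in free energy (low modes after Grimme, 1 M) above the separated molecules at ωB97M-V/def2-TZVP//B3LYP-D3(BJ)/def2-SVP in the gas phase.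

The count can also start elsewhere, since the two partners first settle into a complex. From that complex the calculation has a barrier of 15.8 kcal/mol in electronic energy above the complex of the two partners at ωB97M-V/def2-TZVP//B3LYP-D3(BJ)/def2-SVP in the gas phase. The free-energy count from there comes to a barrier of 18.2 kcal/mol in free energy (harmonic, 1 M) above the complex of the two partners at ωB97M-V/def2-TZVP//B3LYP-D3(BJ)/def2-SVP in the gas phase.

How far apart do the two zeros lie? Counted from the complex of the two partners the barrier in electronic energy at B3LYP-D3(BJ)/def2-SVP in the gas phase is 6.9 kcal/mol higher than counted from the separated molecules. Keep basis-set superposition in mind: with a double-zeta basis, partners that sit close use each other's basis functions, so the complex and the saddle point both come out a few kcal/mol too low relative to the separated molecules.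

Last comes where the step leads. The two sides differ by a reaction energy in electronic energy between the separate, relaxed molecules of the two sides at ωB97M-V/def2-TZVP//B3LYP-D3(BJ)/def2-SVP in the gas phase that comes to -52.8 kcal/mol. The blind forecast of -52.0 kcal/mol for the reaction energy in electronic energy between the separate, relaxed molecules of the two sides at ωB97M-V/def2-TZVP//B3LYP-D3(BJ)/def2-SVP in the gas phase came out 0.8 kcal/mol too high, which counts as a hit. The path has a reaction energy in electronic energy between the minima at the two ends of the path at ωB97M-V/def2-TZVP//B3LYP-D3(BJ)/def2-SVP in the gas phase that comes to -47.4 kcal/mol. It also has a reaction energy in electronic energy between the minima at the two ends of the path at B3LYP-D3(BJ)/def2-SVP in the gas phase that comes to -38.4 kcal/mol.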